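Take the two partners as they stand on the board. Here is the diazo compound, `CC[CH:2]=[N+:9]=[N-:8]`: C2 carries an ethyl group and a hydrogen, and it is bonded to N9, which bears the positive formal charge. Next to N9 sits N8, the end of the chain, with the negative formal charge. Here is the alkyne, `CC(C)[C:1]#[CH:4]`: C1 carries an isopropyl group, and C4, at the other end of the triple bond, carries a hydrogen. Now you can follow each group through the drawing: the ethyl group stays on C2, the isopropyl group stays on C1, and in the ring those two carbons are neighbours.

The full step as drawn is `CC[CH:2]=[N+:9]=[N-:8].CC(C)[C:1]#[CH:4]>>CC[C@H:2]1[N:9]=[N:8][CH:4]=[C:1]1C(C)C`.

As drawn, from left to right, this step is a 1,3-dipolar cycloaddition of a diazo compound to an alkyne.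

Read the bonds off the drawing with me. Two bonds form, C2-C1 and N8-C4. C2-N9 drops to a single bond. C1-C4 is drawn triple on the left and double on the right. The new ring holds five atoms, in the sequence C2, N9, N8, C4, C1, and C2 now carries its ethyl group, a hydrogen, N9 and C1.

The drawing leaves open how high the barrier is and where the transition state lies. For the numbers that you need from here on, read every energy as electronic energy at B3LYP-D3(BJ)/def2-SVP in the gas phase unless the sentence names something else, and every barrier as measured from the complex of the two partners. Also, the bond orders are of Wiberg's kind, in the IAO basis and the charges are IAO charges.

Put your eye on C2-C1 and N8-C4, and you see that at 25% of the stretch of the path in which the bonds change the electronic energy at B3LYP-D3(BJ)/def2-SVP in the gas phase is 16.2 kcal/mol above the complex of the two partners, with C2-C1 at 2.37 Å (bond order 0.21), N8-C4 at 2.38 Å (0.19).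

Where does the transition state lie? 32% of the stretch of the path in which the bonds change lies before the transition state.

How high is the barrier? The calculation gives a 16.8 kcal/mol barrier at B3LYP-D3(BJ)/def2-SVP in the gas phase, in electronic energy, above the complex of the two partners, and beside it stands a 19.1 kcal/mol barrier at ωB97M-V/def2-TZVP//B3LYP-D3(BJ)/def2-SVP in the gas phase, in electronic energy, above the complex of the two partners.

How far have the bond changes come there? Judged by how far the bond changes have come at the transition state, 26% on average (under 40% early, over 60% late), the transition state is early; the per cent of the stretch says where it lies on the way, which is another measure.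

Along the path the bonds change in one stage.

Then look again at C2-C1 and N8-C4, and you find that at 97% of the stretch of the path in which the bonds change the electronic energy at B3LYP-D3(BJ)/def2-SVP in the gas phase is 39.4 kcal/mol below the complex of the two partners, with C2-C1 at 1.58 Å (bond order 0.97), N8-C4 at 1.56 Å (1.00).

At 97% of that stretch the path is not yet at its end: the energy there lies 12.6 kcal/mol above the minimum at the product end of the path.

The calculation finds a reaction energy of -52.0 kcal/mol at B3LYP-D3(BJ)/def2-SVP in the gas phase, in electronic energy, between the minima at the two ends of the path.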